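`C[CH:3]=[N+:4]=[N-:5].CO[C:8]#[CH:7]>>CO[C:8]1=[CH:7][N:5]=[N:4][C@@H:3]1C`

`O=S(=O)(c1ccccc1)[CH:3]=[N+:4]=[N-:5].CO[C:8]#[CH:7]>>CO[C:8]1=[CH:7][N:5]=[N:4][C@H:3]1S(=O)(=O)c1ccccc1`

The two reactions shown share their class: either one, taken from left to right as drawn, is a 1,3-dipolar cycloaddition of a diazo compound to an alkyne.

The methyl member and the phenylsulfonyl member share the same alkyne, which carries a methoxy group on C8 and a hydrogen on C7. On the left-hand side of each reaction stand two separate molecules: that alkyne and a diazo compound with the open chain C3, N4, N5. On the right-hand side stands one molecule, with a ring of five atoms: C3, N4, N5, C7 and C8. The right-hand side has two bonds that the left-hand side has not: C3-C8 and N5-C7 are new bonds. C3-N4 drops to a single bond. C8-C7, a triple bond on the left-hand side, is a double bond on the right-hand side. Every pair of atoms bonded on the left-hand side remains bonded on the right-hand side; what is gone is one of the bonds between C3 and N4 and one of those between C8 and C7. The positive charge on N4 and the negative charge on N5 are drawn on the left-hand side alone. The one group changed from one member to the other is the group on C3: a methyl group in the methyl member and a phenylsulfonyl group, bound through its sulfur atom, in the phenylsulfonyl member. On both sides it sits directly on an atom whose bonds change: on the diazo carbon on the left-hand side, and on the ring carbon between N4 and C8 on the right-hand side.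

Neither the kind of energy nor the medium changes: each number is an electronic reaction energy in the gas phase; two reaction energies within 1.0 kcal/mol of each other are too close to call; otherwise the more negative one is named as the lower; one definition serves both members: right-hand side less left-hand side, taken between the separate, relaxed molecules of the two sides; reactants and products keep the structures optimised at B3LYP-D3(BJ)/def2-SVP, at whichever level their energy is computed.

At B3LYP-D3(BJ)/def2-SVP, -65.8 kcal/mol is computed as the reaction energy of the methyl member, -65.1 kcal/mol as that of the phenylsulfonyl member: a difference of 0.7 kcal/mol, too close to call.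

For the reaction energy at ωB97M-V/def2-TZVP the calculation returns -68.5 kcal/mol for the methyl member and -63.9 kcal/mol for the phenylsulfonyl member; the methyl member's reaction energy is the lower of the two, by 4.6 kcal/mol.

The difference, the phenylsulfonyl member's reaction energy less the methyl member's, is itself a reaction energy: that of a formal exchange, the phenylsulfonyl member's reaction run forwards and the methyl member's run backwards.

Between B3LYP-D3(BJ)/def2-SVP and ωB97M-V/def2-TZVP the shifts in reaction energy are -2.7 kcal/mol for the methyl member, +1.2 kcal/mol for the phenylsulfonyl member; the difference was +0.7 kcal/mol and becomes +4.6 kcal/mol: a change of 3.9 kcal/mol.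

Within the class (566 counted pairs from 491 reactions), 0.5 kcal/mol is the median size of a difference's change, 2.5 kcal/mol that of a reaction energy's shift; in eight pairs out of ten the change is 1.4 kcal/mol or less; 448 pairs can be ranked at B3LYP-D3(BJ)/def2-SVP, and at ωB97M-V/def2-TZVP the ranking is unchanged in 405, reversed in 11 and lost, as too close, in 32; this pair was itself counted for the class.

Given a further pair from this class, no correction is applied: the difference at B3LYP-D3(BJ)/def2-SVP is taken over at ωB97M-V/def2-TZVP, and eight times out of ten that misses by 1.4 kcal/mol or less; the ranking is kept in 405 of 448 ranked pairs; single reaction energies are shifted at least twice as much, 2.5 kcal/mol against 0.5 kcal/mol in the median; the 1.4 kcal/mol reflects how the differences scatter, not how accurate either level is.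

The rule, applied to this pair, misses by 3.9 kcal/mol, outside the 1.4 kcal/mol allowed; at B3LYP-D3(BJ)/def2-SVP no lower member can be named, while at ωB97M-V/def2-TZVP the methyl member lies lower.

How often such an estimate holds was counted on some computed cases of the class; for further cases it may hold less often.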